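One bond has to be made in `C[N+:9]([CH-:3][C:6](C1CCCC1)=[CH2:2])=[CH2:4]>>C[N:9]1[CH:3]=[C:6](C2CCCC2)[CH2:2][CH2:4]1`: C4-C2, and none is drawn as breaking. The drawing also moves double bonds. C3-C6 rises to a double bond. C6-C2 drops to a single bond. N9-C4 drops to a single bond.

On the left, N9 carries a methyl group and a formal positive charge. It is bonded to C3, which bears one hydrogen and the formal negative charge, and it is double-bonded to the methylene end C4. C3 is joined to C6, which bears the cyclopentyl group and a double bond to the methylene end C2. The chain C4, N9, C3, C6, C2 is open, with C4 and C2 at its two termini. Closing C4-C2 gives a ring of five atoms, N9, C3, C6, C2 and C4, and the formal charges are gone. On the right, C4 and C2 are methylene groups bonded to each other, C3 keeps its one hydrogen, and C6 still bears the cyclopentyl group. N9 keeps the methyl group and has three single bonds.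

The step drawn here, read from left to right, is a 1,5-electrocyclisation of a C-vinyl azomethine ylide.

The drawing leaves open the place of the transition state on the path and its height.

What follows is electronic energy at B3LYP-D3(BJ)/def2-SVP in the gas phase wherever nothing else is named, with each barrier counted from the minimum at the reactant end of the path. Bond orders are Wiberg bond orders in the IAO basis. Along the path the bonds change in one stage.

Where do C4 and C2 stand near the start of the stretch, and at what energy? At 2% of the stretch of the path in which the bonds change the electronic energy at B3LYP-D3(BJ)/def2-SVP in the gas phase is 5.6 kcal/mol above the minimum at the reactant end of the path, with C4-C2 at 2.82 Å (bond order 0.22).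

Where does the transition state lie? The transition state lies at 34% of the stretch of the path in which the bonds change.

How high is that saddle point? The calculation finds a barrier in electronic energy above the minimum at the reactant end of the path at B3LYP-D3(BJ)/def2-SVP in the gas phase that comes to 9.7 kcal/mol. Beside it stands a barrier in electronic energy above the minimum at the reactant end of the path at ωB97M-V/def2-TZVP//B3LYP-D3(BJ)/def2-SVP in the gas phase that comes to 9.1 kcal/mol.

How far has the change of the bonds come at the transition state? Judged by how far the bond change has come at the transition state, 31% (under 40% early, over 60% late), the transition state is early; the per cent of the stretch says where it lies on the way, which is another measure.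

Where along the stretch does the new bond reach the midpoint of its change? C4-C2 is half changed at 48% of the stretch of the path in which the bonds change.

The bond to look at next is again C4-C2. At 74% of the stretch of the path in which the bonds change the electronic energy at B3LYP-D3(BJ)/def2-SVP in the gas phase is 6.2 kcal/mol below the minimum at the reactant end of the path, with C4-C2 at 2.01 Å (bond order 0.84).

The point at 74% of that stretch is not the path's end: its energy stands 34.0 kcal/mol above the minimum at the product end of the path. The step has a reaction energy in electronic energy between the minima at the two ends of the path at B3LYP-D3(BJ)/def2-SVP in the gas phase that comes to -40.2 kcal/mol.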